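Start from what can be checked, the two drawings. `N[C:14](=[O:8])[C:3](=O)[NH2:5]>>N[C+:14]([OH:8])[C:3](=O)[NH-:5]` is the first reaction, and `C/[CH:10]=[CH:7]/[C:2]#[C:13][NH2:1]>>C[CH:10]1[C:2]([C-:13]=[NH2+:1])=[CH:7]1` is the second reaction. Of the hydrogen shift between the two amide groups and the ring closure of the amino enyne, which has the higher barrier, and by how much, in electronic energy and in free energy?

Take the diamide atom by atom and trust nothing unread. It is oxamide: two amide groups joined directly through their carbonyl carbons, C14 and C3. C14 bears an amino group and the carbonyl oxygen O8. C3 bears a carbonyl oxygen without a label and the nitrogen N5. N5 bears hydrogens, and H5 names the one among them that moves. The arrow takes H5 off N5 and sets it on O8, an oxygen on the neighbouring carbon. N5-H5 breaks and O8-H5 forms. C14-O8 drops to a single bond, which leaves O8 as a hydroxy group on C14. The product draws a formal plus on C14 and a formal minus on N5, and N5 still keeps a hydrogen. Check what has stayed: the amino group on C14, the unlabelled oxygen on C3 and the link between the two central carbons all stand on both sides of the arrow. Neither side shows a ring. At the end there is a hydroxy group that was absent at the start, and a pair of opposite formal charges; one carbonyl group has gone.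

The enyne gets the same scrutiny. Its reactant is an open chain of five carbons, with a methyl group at one end and an amino group at the other. The methyl group stands on C10, and C10 is doubly bonded to C7. C7 is singly bonded to C2, C2 is triply bonded to C13, and C13 bears the nitrogen N1. The arrow joins C10 to C2, two atoms with C7 between them in the chain. C10-C2 forms. C7-C10 drops to a single bond, and C7-C2 rises to a double bond. C13-C2 drops to a single bond, and N1-C13 rises to a double bond. C10, C2 and C7 now enclose a ring. The product holds a three-membered ring of carbon atoms with one double bond in it. The methyl group still stands on the ring, and the carbon-nitrogen unit hangs from the ring as a side chain. The drawing puts a formal minus on C13 and a formal plus on N1. Every hydrogen stays on its atom. At the end there is a ring and a pair of opposite formal charges; the triple bond has gone.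

Now lay the two drawings next to each other. They are alike in this: both reactants are drawn free of charges, and both products are drawn with a formal plus and a formal minus. They part in several places. The diamide holds oxygen and two nitrogens, the enyne a single nitrogen and no oxygen. In the oxamide product the plus stands on carbon and the minus on nitrogen; in the enyne product the signs stand the other way round. The charges of the enyne product sit on two bonded atoms, while a carbon separates those of the oxamide product. The enyne gains a ring, and the diamide stays open.

Among the many contrasts in the two drawings, a sceptic pins down the one at the hydrogen atoms: one or more of the bonds that form or break in the first reaction end at a hydrogen atom, in the second reaction none does; both start from one molecule and end as one; the two are paired because their electronic barriers lie within 5.0 kcal/mol, their heavy atoms within three, they share no molecule and are not of one class.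

Go back to the drawings and find those hydrogens. In the diamide they sit on the two nitrogens, and H5 is the one that travels. In the enyne they sit on the methyl group, on C10, on C7 and on N1.

The level is ωB97M-V/def2-TZVP on geometries from B3LYP-D3(BJ)/def2-SVP in the gas phase throughout; each barrier is counted from the minimum at the reactant end of the path. A frequency calculation at B3LYP-D3(BJ)/def2-SVP gives the zero-point and thermal terms; the temperature is 298.15 K.

The first reaction's barrier in kcal/mol: electronic energy 57.6; with zero-point energy 55.0; enthalpy 54.6; free energy (harmonic, 1 atm) 54.9; free energy (low modes after Grimme, 1 M) 54.9.

The barrier of the second reaction, kind by kind, in kcal/mol: 53.0 (electronic energy), 51.6 (with zero-point energy), 51.1 (enthalpy), 51.9 (free energy, harmonic, 1 atm), 51.9 (free energy, low modes after Grimme, 1 M).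

Moving the standard state from 1 atm to 1 M leaves both free-energy barriers as they are: in each reaction one species goes in and one saddle point comes out. The low modes' treatment after Grimme moves the first reaction's barrier by about -0.1 and the second's by about 0.0 kcal/mol in the last step, apart from the standard state.

The first reaction's barrier is the higher in both: by 4.6 kcal/mol in electronic energy and by 3.0 kcal/mol in free energy (low modes after Grimme, 1 M), a gap narrower by 1.6 kcal/mol. Zero-point energy gives -1.2, the step to enthalpy +0.1, the step to free energy -0.5 and the last step 0.0 kcal/mol to the first reaction's barrier less the second's; a plus raises the first reaction's barrier against the second's. No other step moves the gap as far as zero-point energy does; among pairs of this kind (a hydrogen at the changing bonds in one reaction alone; both from one molecule to one) chosen as this one is, computed alike, in which one step leads at all, it is that step in 74 of every 100. With zero-point energy the first reaction's barrier changes by -2.6 and the second reaction's by -1.4 kcal/mol: the lower step is the first reaction's.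

The bond N5-H5 joins the travelling hydrogen to the nitrogen on C3, and C3 is bonded to the carbon that bears O8. The drawings show four bonds to hydrogen at the start of the first reaction and seven at the start of the second. Above 2,500 cm-1 the first reaction has four modes in the reactant and three at the saddle point, the second seven and seven; in both the first count equals the number of bonds to hydrogen atoms; in the first reaction one bond to hydrogen breaks, N5-H5, and one such mode is missing at the saddle point; in the second reaction none breaks and none is missing. The modes above 2,500 cm-1 move the first reaction's barrier by -5.7 and the second's by 0.0 kcal/mol: the first reaction's part is the lower; all other modes together move the first's by +3.1 and the second's by -1.4 kcal/mol. As in 79 of 100 pairs of this kind, the reaction with a hydrogen among the atoms whose bonds form or break has the lower zero-point step; this share is counted over all pairs of the kind, and asks only which zero-point step is the lower. Stretches of bonds to hydrogen make up the modes above 2,500 cm-1; the first reaction's saddle point has one such stretch fewer than the reactant, that of the bond to hydrogen that breaks, and that stretch's zero-point energy comes off the barrier; of the gap of 5.7 kcal/mol that the modes above 2,500 cm-1 put between the two zero-point steps, all other modes together close 4.5 kcal/mol again.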